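For the step `N[CH2:3][CH:6]1C[CH:7]1[CH:1]=[CH2:8]>>N/[CH:3]=[CH:6]/C/[CH:7]=[CH:1]\[CH3:8]`, with C8-H3 to be made and C3-H3 and C6-C7 to be broken, what is the barrier, and what is to be allowed for on a next step with the same bond changes?

Sorted by what happens to the bonds, this step stands with steps that start from one molecule, from two public data sets, recomputed alike, in which likewise a carbon-hydrogen bond forms, a carbon-carbon bond breaks, a carbon-hydrogen bond breaks, two carbon-carbon single bonds become double bonds and a carbon-carbon double bond becomes a single bond. For the class it counts which bonds change and which of them share an atom, nothing else in the molecule; no member has more than 10 non-hydrogen atoms.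

The reactant is a cyclopropane whose three ring carbons are C6, C7 and an unlabelled methylene carbon. C6 carries an aminomethyl group: its carbon is C3, which bears the amino group and two hydrogens, one of them H3. C7 carries a vinyl group, with C1 attached to the ring and C8 as the methylene end. C6-C7 is a ring bond, and breaking it opens the ring, with the methylene carbon left as the link between C6 and C7. H3 stands on C3 in the reactant and on C8 in the product. C3-C6 rises to a double bond, C7-C1 rises to a double bond, and C8-C1 drops to a single bond. At the saddle point the reacting atoms H3, C3, C6, C7, C1 and C8 form a ring of six atoms. The product is an open chain: C3 bears the amino group and one hydrogen, C6, C7 and C1 bear one hydrogen each, and C8 is a methyl group. As drawn, the amino group and the methylene link stand trans across C3-C6, and C8 and the methylene link stand cis across C7-C1.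

Gas phase, electronic energies, barriers from the minimum at the reactant end of the path; the geometries come from B3LYP-D3(BJ)/def2-SVP. The barrier of this step: 40.4 kcal/mol at M06-2X/def2-TZVP; 40.0 kcal/mol at ωB97M-V/def2-TZVP; the move, -0.4 kcal/mol. In its class, 50 steps computed alike, the same change comes to +1.3 kcal/mol in the median and to between -0.1 kcal/mol and +2.0 kcal/mol in eight of ten: this step lies under the lower end of that span. The class's median move, +1.3 kcal/mol, is smaller than the allowance, so it is the allowance that counts; for a next step of this class computed alike, add the class's median to its barrier at M06-2X/def2-TZVP and allow 1.4 kcal/mol either way for the barrier at ωB97M-V/def2-TZVP: in the class itself that held for eight of ten or more of the steps. If nothing is added, this step's barrier at M06-2X/def2-TZVP is 0.4 kcal/mol off the one at ωB97M-V/def2-TZVP; the class's median added gives a sum of 41.7 kcal/mol, 1.7 kcal/mol away: outside the allowance; here the barrier at M06-2X/def2-TZVP taken as it is lies nearer than the sum. This step is itself among the 50 steps counted.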